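`C[C@@H:4](C1OCCO1)[C:7](=O)[CH:9]=[N+:3]=[N-:8]>>C[C@@H:4](C1OCCO1)[CH:9]=[C:7]=O.[N:3]#[N:8]`

`C[C@@H:4](c1ncco1)[C:7](=O)[CH:9]=[N+:3]=[N-:8]>>C[C@@H:4](c1ncco1)[CH:9]=[C:7]=O.[N:3]#[N:8]`

Each of the two reactions drawn here, read from left to right, is a Wolff rearrangement.

One change between the two structures: the group on C4 is a 1,3-dioxolan-2-yl ring in the 1,3-dioxolan-2-yl member and an oxazol-2-yl ring in the oxazol-2-yl member. The rest of the drawing is identical. The dioxolane ring is saturated and five-membered, and its attachment carbon stands between two ring oxygens. The oxazole ring is also five-membered, has two ring double bonds, and its attachment carbon stands between the ring oxygen and the ring nitrogen.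

Both reactants are alpha-diazo ketones. C4 carries a methyl group, a hydrogen and the varied ring, and it is bonded to the carbonyl carbon C7. C7 is bonded to C9, which bears one hydrogen and the diazo unit: N3 on C9, formally plus, and N8 at the end, formally minus.

For both members, one bond forms, C4-C9, and two break, C4-C7 and C9-N3. C4 shifts from C7 to C9 with all its substituents, C7-C9 rises to a double bond, and N3-N8 rises to a triple bond. The varied ring therefore sits directly on C4, an atom that gains one bond and loses another. Each member gives a ketene, with C7 keeping its oxygen and C9 now carrying C4, plus dinitrogen from N3 and N8.

A barrier means, for both members, the height above the reactant at its lowest located minimum; no lower barrier is named where the two lie within 1.0 kcal/mol; the energies in both media rest on the geometries optimised in the gas phase; the barriers are given in electronic energy, all of them at B3LYP-D3(BJ)/def2-SVP.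

In the gas phase the calculation gives 43.2 kcal/mol for the 1,3-dioxolan-2-yl member and 44.5 kcal/mol for the oxazol-2-yl member, a gap of 1.3 kcal/mol with the 1,3-dioxolan-2-yl member as the lower.

In a conductor-like polarizable continuum model of acetonitrile one finds a barrier of 42.9 kcal/mol for the 1,3-dioxolan-2-yl member and of 43.8 kcal/mol for the oxazol-2-yl member; the gap, 0.9 kcal/mol, is too close to call.

The change from the gas phase to the conductor-like model of acetonitrile moves the 1,3-dioxolan-2-yl member's barrier by -0.3 kcal/mol and the oxazol-2-yl member's by -0.7 kcal/mol; the gap, the oxazol-2-yl member's barrier less the 1,3-dioxolan-2-yl member's, goes from +1.3 kcal/mol to +0.9 kcal/mol: a move of 0.4 kcal/mol.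

For the 65 pairs counted in this class, which 69 reactions make up, the sizes of the moves have these medians: 0.5 kcal/mol for a barrier, 0.3 kcal/mol for a gap; for eight of ten gaps the move is 0.7 kcal/mol or less; the order that is called in the gas phase, in 24 pairs, stands in the conductor-like model of acetonitrile in 19, is turned round in none and is too close to call in 5; the class's count takes in this pair too.

Should a further pair of this class come up, the estimate of the gap in the conductor-like model of acetonitrile is the gap in the gas phase, to within 0.7 kcal/mol in eight cases of ten; against a gap's 0.3 kcal/mol, a barrier's own median move is 0.5 kcal/mol: more, but not twice as much; the 0.7 kcal/mol comes from the spread of the gaps' moves and says nothing of the error of the continuum model.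

The gap of this pair moves by 0.4 kcal/mol, which lies within the 0.7 kcal/mol that covers eight cases of ten; the 1,3-dioxolan-2-yl member has the lower barrier in the gas phase; in the conductor-like model of acetonitrile the two are too close to call.

How often such an estimate holds was counted on some computed cases of the class; for further cases it may hold less often.

On the same geometries the more reliable ωB97M-V/def2-TZVP gives gas-phase barriers of 31.6 kcal/mol for the 1,3-dioxolan-2-yl member and 35.3 kcal/mol for the oxazol-2-yl member. In acetonitrile, by the same solvent shifts as above, they become 31.3 kcal/mol for the 1,3-dioxolan-2-yl member and 34.6 kcal/mol for the oxazol-2-yl member, so there the 1,3-dioxolan-2-yl member has the lower barrier.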